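`CC(C)(C)[C:8](/[CH:1]=[CH:2]\[O:4][SiH:3](C)C)=[O:6]`

O6-Si3 has to be made and O4-Si3 broken in the reaction `CC(C)(C)[C:8](/[CH:1]=[CH:2]\[O:4][SiH:3](C)C)=[O:6]>>CC(C)(C)/[C:8](=[CH:1]/[CH:2]=[O:4])[O:6][SiH:3](C)C`. The step drawn here, read from left to right, is a 1,5-shift of a silyl group between the two oxygens of a silyl enol ether of a 1,3-dicarbonyl compound. The reactant `C[SiH:3](C)[O:4]/[CH:2]=[CH:1]\[C:8](=[O:6])C(C)(C)C` is a ketone: C8 is the carbonyl carbon, doubly bonded to O6, and it also bears a tert-butyl group and C1. C1 and C2 are joined by a double bond, each of them carries one hydrogen, and C2 bears O4, the oxygen that holds the silicon. Si3 carries one hydrogen and two methyl groups besides its bond to O4. The product `C[SiH:3](C)[O:6]/[C:8](=[CH:1]\[CH:2]=[O:4])C(C)(C)C` is an aldehyde and an isomer of the reactant: C2, with its one hydrogen, is the carbonyl carbon, and O4 is the carbonyl oxygen. Si3 passes from O4 to O6, and O6 is then an ether oxygen between C8 and Si3. C8-C1 rises to a double bond, and C2-O4 rises to a double bond. O6-C8 drops to a single bond, and C1-C2 drops to a single bond. Both molecules are neutral as drawn. All barriers rest on electronic energies from B3LYP-D3(BJ)/def2-SVP; nothing was optimised in a solvent model: the gas-phase geometries are kept, and the energy in such a model is computed on them as they are; barriers are heights above the reactant at its lowest located minimum. In a conductor-like polarizable continuum model of acetonitrile this step's barrier is 7.7 kcal/mol; in the SMD (solvation model based on density) continuum model of acetonitrile it is 7.5 kcal/mol, a shift of -0.2 kcal/mol with the change of model. Taking the 171 counted steps of the class together, the same change of model shifts the barrier by -0.2 kcal/mol in the median, and by -0.3 kcal/mol to -0.2 kcal/mol in eight of ten; this step is one of the counted; it lies at the upper edge of that span. Should a further step of the class come up, the class's rule gives that step's barrier in the SMD model of acetonitrile as the one in the conductor-like model of acetonitrile less 0.2 kcal/mol; the margin on that is 0.1 kcal/mol, the span's greatest distance from the median; the margin tells how well the one model's barrier can stand in for the other's, nothing on either model's accuracy. For the step at hand, 7.7 kcal/mol less 0.2 kcal/mol gives 7.5 kcal/mol, the very value computed in the SMD model of acetonitrile, to the tenth; with nothing taken off the gap would be 0.2 kcal/mol.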